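At the reactant end of the path two separate molecules lie side by side: `[CH:5]#[N+:1][NH-:6]`, a chain of three heavy atoms, and `C[C:9](C)=[CH2:7]`, an alkene. In the chain, C5 carries one hydrogen and is drawn with a triple bond to N1, which bears the formal positive charge; N1 is joined to N6, which carries one hydrogen and the formal negative charge. In the alkene, C7 is the methylene end and C9 bears the two methyl groups. The product `C[C:9]1(C)[NH:6][N:1]=[CH:5][CH2:7]1` is a ring of five atoms. To reach it, C5-C7 forms and N6-C9 forms. As drawn, C5-N1 drops to a double bond and C7-C9 drops to a single bond. The two methyl groups end up on the ring carbon next to the nitrogen that keeps its hydrogen. At the saddle point the reacting atoms C5, N1, N6, C9 and C7 make up a ring of five atoms.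

Several things are open. Where along the path does the transition state lie? How high is the barrier? At which points do the two new bonds reach the middle of their change? Does the path hold any intermediate?

Two conventions come first. For the bonds, by bond order is meant the Wiberg bond order in the IAO basis. For the energies, what follows is electronic energy at B3LYP-D3(BJ)/def2-SVP in the gas phase wherever nothing else is named, with each barrier counted from the complex of the two partners.

The place to look at the outset is the pair of gaps between the chain ends and the alkene carbons. There, 3% into the stretch of the path in which the bonds change, the electronic energy at B3LYP-D3(BJ)/def2-SVP in the gas phase stands at 6.9 kcal/mol above the complex of the two partners; C5-C7 is 2.62 Å long (bond order 0.07), N6-C9 is 2.75 Å long (0.05).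

The next thing to look for is the top of the energy profile. In the calculation, the transition state comes at 29% of the stretch of the path in which the bonds change, and judged by how far the bond changes have come, the transition state is early. The height of this saddle point comes out as an 11.1 kcal/mol barrier in electronic energy above the complex of the two partners at B3LYP-D3(BJ)/def2-SVP in the gas phase. A single-point energy on the same geometry yields a 13.1 kcal/mol barrier in electronic energy above the complex of the two partners at ωB97M-V/def2-TZVP//B3LYP-D3(BJ)/def2-SVP in the gas phase.

Beyond the saddle point the two contacts are again the thing to follow, now with attention to their bond orders. At the middle of the stretch, 50% into the stretch of the path in which the bonds change, the electronic energy at B3LYP-D3(BJ)/def2-SVP in the gas phase stands at 3.5 kcal/mol above the complex of the two partners; C5-C7 is 1.96 Å long (bond order 0.63), N6-C9 is 2.32 Å long (0.41).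

For each new bond the midpoint of its own change can be located. On the carbon side, C5-C7 reaches half of its change at 43% of the stretch of the path in which the bonds change. On the nitrogen side, N6-C9 reaches half of its change at 55% of that stretch.

There remains the question of an intermediate between the complex and the ring. On this the computed profile is plain: the path has a single stage.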